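Student: Looking at `N#C[C:5](C#N)([C:4]#[N:6])[SiH3:8]>>N#C[C:5](C#N)=[C:4]=[N:6][SiH3:8]`, how high is the climb from left to right, and what does the top of that climb look like?

Tutor: At first sight of the structures, the forecaster pictured Si8 briefly bridging C5 and N6. The step drawn here, read from left to right, is a 1,3 shift of silicon from carbon to nitrogen in alpha-silyl nitriles.

Let us read the two drawings together, since anyone can do that much without a computer. On the left, C5 carries four groups: the silyl group with Si8 and three cyano groups. One of those cyano groups is the pair C4 and N6, joined by a triple bond. On the right, Si8 is bonded to N6, and C5, C4 and N6 form a cumulated chain of two double bonds. The other two cyano groups stay on C5 as drawn, and the silyl group keeps its three hydrogens. So the Si8-N6 bond forms and the Si8-C5 bond breaks, while C5-C4 rises to a double bond and C4-N6 drops from a triple to a double bond.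

Now follow the forecaster's reasoning from those structures. The forecaster reasoned that the three cyano groups would pull electron density from C5. It thought the Si8-C5 bond would already be polarized, with silicon positive and carbon negative. It expected the charge emerging on C5 to spread over all three cyano groups. The forecaster judged that N6 would be the natural acceptor for an electrophilic silicon. It also reasoned that silicon would readily expand its coordination, so that a bridged arrangement should cost relatively little. The product was expected to sit well below the reactant, and the forecaster thought this would ease the barrier further. The forecaster concluded that the shift should be unusually easy for a silyl group.

The same picture gave it a shape for the saddle point. The forecaster expected Si8-C5 to be stretched into a partial bond. It expected Si8-N6 to be long yet clearly forming. Both partial bonds should have comparable strength, with the silicon roughly midway between C5 and N6. The forecaster concluded that the transition state should be central.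

Now we can turn to the calculation, and your first question. Here, unless something else is named, barriers are counted from the minimum at the reactant end of the path and given in electronic energy, in the gas phase, at ωB97M-V/def2-TZVP//B3LYP-D3(BJ)/def2-SVP. Start with the two ends: the step carries a -9.1 kcal/mol reaction energy at ωB97M-V/def2-TZVP//B3LYP-D3(BJ)/def2-SVP in the gas phase, in electronic energy, between the minima at the two ends of the path. For the climb itself, the calculation gives the step a barrier of 37.1 kcal/mol at ωB97M-V/def2-TZVP//B3LYP-D3(BJ)/def2-SVP in the gas phase, in electronic energy, above the minimum at the reactant end of the path. The blind forecast of 28.0 kcal/mol for the barrier in electronic energy above the minimum at the reactant end of the path at ωB97M-V/def2-TZVP//B3LYP-D3(BJ)/def2-SVP in the gas phase turned out 9.1 kcal/mol too low.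

Your second question needs the geometry, so take the departing bond. The optimised reactant has Si8-C5 at 1.99 Å at the reactant end of the path, and the saddle point has Si8-C5 at 2.49 Å at the transition state. The forecast of 2.32 Å for Si8-C5 turned out 0.17 Å too short.

Next comes the incoming contact on the other side of the silicon. The same optimised structure has Si8-N6 at 2.47 Å. The forecast of 2.12 Å for Si8-N6 turned out 0.35 Å too short. At the far end, the optimised product has Si8-N6 at 1.76 Å at the product end of the path.

Lengths alone leave out how much bonding is present, so we add two further measures. For these, the bond orders are of Wiberg's kind, in the IAO basis and the charges are IAO charges, at B3LYP-D3(BJ)/def2-SVP. The saddle point has Si8-C5 with a bond order of 0.20 at the transition state and Si8-N6 with a bond order of 0.13. Inside the chain of three atoms, the same structure has C4-N6 with a bond order of 2.50 and C5-C4 with a bond order of 1.12.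

The charges are best read in pairs, one atom at a time. For silicon, the pair is Si8 with a charge of 0.70 e at the reactant end of the path and Si8 with a charge of 0.84 e at the transition state. For the carbon that silicon leaves, the pair is C5 with a charge of -0.27 e at the reactant end of the path and C5 with a charge of -0.26 e at the transition state. For the nitrogen that receives it, the pair is N6 with a charge of -0.18 e at the reactant end of the path and N6 with a charge of -0.24 e at the transition state.

Now measure the progress of the two bonds that the drawing marks as changing. Si8-C5 has covered 73% of the way to its product bond order. For the partner bond, Si8-N6 has covered 14% of the way to its product bond order. On average the two forming and breaking bonds stand at 44% of their change in bond order, and the calculation assigns the step a synchronicity of 0.32 at the transition state.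

That brings us to the look of the saddle point as a whole: the blind forecast that the transition state would be central holds: the transition state is central.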